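The forecaster thought of one ring on the move when it saw `C/[N:3]=[CH:7]/[O:5][c:8]1ccc(-c2ccccc2Cl)cn1>>C[N:3]([CH:7]=[O:5])[c:8]1ccc(-c2ccccc2Cl)cn1`.

The step drawn here, read from left to right, is a Chapman rearrangement.

What do the structures show? On the left the pyridine ring sits on O5 through C8, and N3 carries the methyl group and a double bond to C7. On the right the ring sits on N3, and C7 carries a double bond to O5. C8 is the ring carbon next to the pyridine nitrogen. C8-N3 forms and C8-O5 breaks. O5-C7 rises to a double bond and C7-N3 drops to a single bond.

How high should the barrier be? The forecaster reasoned that N3 would attack C8 while the bond to O5 was being broken. It reasoned that the pyridine nitrogen would take up negative charge from the attacked ring and that this would lower the barrier. Two things should push the other way. The forecaster thought that N3 and O5 would both have to be bonded to C8 at nearly right angles to the ring plane. It argued, mistakenly, that the lone pair on N3 would be partly tied up in the double bond to C7; that lone pair in fact lies in the plane of the imidate group, orthogonal to the π bond. The forecaster concluded that the step would be slow and would need strong heating.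

What should the transition state look like? The forecaster expected a nearly symmetric arrangement at C8. It expected the forming bond to N3 to be somewhat longer than a single bond. The breaking bond to O5 should be stretched to roughly the same extent and come out slightly the shorter of the two, since oxygen would be the better leaving partner and the step would release energy. The forecaster expected the transition state to lie about midway between reactant and product.

Now the climb itself. A word on the count: unless something else is named, barriers are counted from the reactant at its lowest located minimum and given in electronic energy, in the gas phase, at M06-2X/def2-TZVP//B3LYP-D3(BJ)/def2-SVP. The calculation arrives at a 42.1 kcal/mol barrier in electronic energy above the reactant at its lowest located minimum at M06-2X/def2-TZVP//B3LYP-D3(BJ)/def2-SVP in the gas phase. The blind forecast of 33.0 kcal/mol for the barrier in electronic energy above the reactant at its lowest located minimum at M06-2X/def2-TZVP//B3LYP-D3(BJ)/def2-SVP in the gas phase lies 9.1 kcal/mol under the calculated value. The full step comes to a reaction energy of -21.8 kcal/mol in electronic energy between the reactant and the product, each at its lowest located minimum at M06-2X/def2-TZVP//B3LYP-D3(BJ)/def2-SVP in the gas phase.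

Does the path stop anywhere on the way? The path runs in one stage.

What do the two bonds at C8 measure? For the forming bond, the calculation has C8-N3 measuring 1.41 Å at the product end of the path and C8-N3 measuring 1.83 Å at the transition state. The forecast of 1.98 Å for C8-N3 is 0.15 Å longer than the calculated value and counts as a hit. For the breaking bond, the optimised structure has C8-O5 measuring 1.38 Å at the reactant end of the path and C8-O5 measuring 1.71 Å at the transition state. The forecast of 1.88 Å for C8-O5 is 0.17 Å longer than the calculated value.

What happens to the charges on the two atoms that trade places at C8? By bond order is meant the Wiberg bond order in the IAO basis, by charge the IAO charge, at B3LYP-D3(BJ)/def2-SVP. Nitrogen comes with -0.31 e on N3 at the reactant end of the path and -0.22 e on N3 at the transition state. Oxygen comes with -0.32 e on O5 at the reactant end of the path and -0.38 e on O5 at the transition state.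

How far have the bonds come at the top of the climb? At C8 the computed structure has a bond order of 0.49 for C8-N3 and a bond order of 0.55 for C8-O5. Around C7 it has a bond order of 1.30 for O5-C7 and a bond order of 1.60 for C7-N3. C8-N3 has made 46% of its change in bond order, and C8-O5 has made 43% of its change in bond order. On average the two forming and breaking bonds stand at 45% of their change in bond order. Along the path C8-N3 and C8-O5 change together, with a synchronicity of 0.97 at the transition state.

One question remains, the place of the transition state along the path: the blind forecast that the transition state would be central holds: the saddle point is central.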